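The question: how high is the barrier of the step below, how long are the bonds that break at its transition state, and where on the path does that transition state lie?

The forecaster saw only the structures, the bonds that change, the level and the medium, and it saw no number of the calculation. The reaction as drawn is `Clc1ccc([C:5]2=[CH:2][C:8](=[O:4])[C:10](=[O:9])[O:6]2)cc1>>Clc1ccc([C:5]([CH:2]=[C:8]=[O:4])=[O:6])cc1.[C-:10]#[O+:9]`. As drawn, from left to right, this step is a loss of carbon monoxide from a furan-2,3-dione to an alpha-oxoketene.

The reactant holds a five-membered ring with two adjacent carbonyl groups and a para-chlorophenyl group on its carbon-carbon double bond. Read by labels, the ring runs O6, C5, C2, C8, C10 and back to O6. C10 carries O9, C8 carries O4, and C5 carries the aryl group. Two bonds break, O6-C10 and C10-C8, and C10 leaves with O9 as carbon monoxide. The open product keeps the chain from O6 through C5 and C2 to C8 and O4. In that chain O6-C5 rises to a double bond, C8-C2 rises to a double bond, and C2-C5 drops to a single bond, while in the departing carbon monoxide C10-O9 rises to a triple bond.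

The forecaster reasoned that a bond between two carbonyl carbons would be intrinsically weak. It thought that O6-C10 would keep partial double-bond character as an ester linkage. The forecaster concluded that C10-C8 should be stretched much further than O6-C10 at the transition state. The forecaster expected a thermal step, with the barrier brought down slightly by conjugation of the aryl group with the developing ketone. It also thought that the chlorine would exert only a weak inductive pull. The forecaster expected the transition state to sit near the middle of the path, with the open ketene framework largely formed and the departing carbon monoxide still bound through O6.

The geometry comes next, beginning with the bond to the ring oxygen. The reactant has O6-C10 measuring 1.39 Å at the reactant end of the path. The optimised transition state has O6-C10 measuring 2.07 Å at the transition state. The forecast of 1.72 Å for O6-C10 came out 0.35 Å too short.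

The carbon-carbon bond to the departing atom starts from C10-C8 measuring 1.56 Å at the reactant end of the path. The same saddle structure shows C10-C8 measuring 2.08 Å at the transition state. The forecast of 2.10 Å for C10-C8 came out 0.02 Å too long, which counts as a hit.

Lengths alone leave open how much of each bond remains, and for that question by bond order is meant the Wiberg bond order in the IAO basis, by charge the IAO charge, at B3LYP-D3(BJ)/def2-SVP. The bond order of C10-C8 at the transition state, 0.36, is larger than that of O6-C10, 0.25. In terms of progress, O6-C10 has made 76% of its change in bond order at the transition state, and C10-C8 has made 59% of its change in bond order. The two breaking bonds have made 67% of their change in bond order on average. The two cleavages show a synchronicity of 0.88 at the transition state. Regarding their sequence, along the path O6-C10 changes before C10-C8, and at the transition state, C10-C8 is less advanced than O6-C10. The path has a single stage.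

The chain from O6 to C8 carries a bond order of 1.55 for O6-C5 at the transition state, a bond order of 1.45 for C8-C2 and a bond order of 1.20 for C2-C5. The two carbon-oxygen bonds at the far ends of the reorganisation show a bond order of 2.39 for C10-O9 and a bond order of 1.95 for O4-C8.

The atoms of the breaking bonds can be read at both points. The departing carbon goes with a charge of 0.47 e on C10 at the reactant end of the path and a charge of 0.27 e on C10 at the transition state. The ring oxygen goes with a charge of -0.32 e on O6 at the reactant end of the path and a charge of -0.42 e on O6 at the transition state. The carbonyl carbon left in the chain goes with a charge of 0.29 e on C8 at the reactant end of the path and a charge of 0.43 e on C8 at the transition state.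

With the bonds placed, the blind forecast that the transition state would be central does not hold: the transition state is late.

The energies remain. Unless something else is named, an energy here is a free energy (harmonic, 1 M) at ωB97M-V/def2-TZVP on geometries from B3LYP-D3(BJ)/def2-SVP in the gas phase, and a barrier is counted from the minimum at the reactant end of the path. The step as a whole carries a 3.4 kcal/mol reaction energy in free energy (harmonic, 1 M) between the minima at the two ends of the path at ωB97M-V/def2-TZVP//B3LYP-D3(BJ)/def2-SVP in the gas phase. For the climb to the transition state, the calculation gives a barrier in free energy (harmonic, 1 M) above the minimum at the reactant end of the path at ωB97M-V/def2-TZVP//B3LYP-D3(BJ)/def2-SVP in the gas phase that comes to 23.5 kcal/mol. The blind forecast of 28.0 kcal/mol for the barrier in free energy (harmonic, 1 M) above the minimum at the reactant end of the path at ωB97M-V/def2-TZVP//B3LYP-D3(BJ)/def2-SVP in the gas phase came out 4.5 kcal/mol too high.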